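A: On seeing `C[CH:9](C)[CH:2](N)[C:5]([NH2:8])=O`, the forecaster thought of a ring of reacting atoms: H9, C9, C2, C5, N8 and H8. Read off the drawing, H9 sits on C9, which carries two methyl groups. C9 is bonded to C2, which bears the amino group. C2 is bonded to the amide carbon C5, and H8 sits on the amide nitrogen N8.

B: And the products?

A: Three molecules: `C[C:9](C)=[CH:2]N`, `[NH:8]=[C:5]=O` and `[H][H]`. H9-H8 forms, while C9-H9, C2-C5 and N8-H8 break. C2-C9 rises to a double bond, and so does C5-N8.

B: How did the forecaster get to a barrier?

A: The forecaster reasoned that two strong bonds to hydrogen would have to stretch before the new bond between the hydrogens pays anything back. It expected a costly step on those grounds.

B: Did anything count the other way?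

A: The forecaster thought H9 could leave with hydride character, since C9 is tertiary and the amino group on C2 would push electron density toward the forming double bond. It pictured H8 as protic, a match in polarity that should help. The forecaster argued that the amino group would also stabilise the product with the new double bond. It expected the barrier to come out below the values of four-centre eliminations of dihydrogen, though high all the same.

B: And the geometry?

A: The forecaster expected the cleavage between the heavy atoms to be far along, with C2-C5 much stretched. It thought N8-H8 would be clearly lengthened, with the two hydrogens close to one another. The forecaster concluded that a saddle point with both bonds substantially broken should be late.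

Bond orders (Wiberg, IAO basis) and IAO charges are ours, at B3LYP-D3(BJ)/def2-SVP on the geometries of the RGD1 data set. The saddle point and the energies are that set's own: electronic energies at B3LYP-D3/TZVP in the gas phase, each side as the set optimised it, each molecule on its own. The set assigned the saddle point to this reaction with a trained classifier, and it reports no path followed from it at a DFT level.

B: The carbon-carbon bond, then.

A: The optimised saddle point has C2-C5 measuring 2.08 Å at the transition state. On that distance: the forecast of 2.15 Å for C2-C5 came out 0.07 Å too long, which counts as a hit.

B: What of the bond from nitrogen to hydrogen?

A: The same structure shows N8-H8 measuring 1.47 Å. The forecast of 1.35 Å for N8-H8 came out 0.12 Å too short, which counts as a hit.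

B: The remaining two bonds of the ring?

A: There the geometry has H9-H8 measuring 0.88 Å and C9-H9 measuring 1.71 Å.

B: How far has each bond come, in bond order?

A: For the two bonds to heavy atoms that release the hydrogens: C9-H9 has made 74% of its change in bond order, and N8-H8 has made 67% of its change in bond order. For the other two: H9-H8 has made 59% of its change in bond order, and C2-C5 has made 57% of its change in bond order.

B: Can any two be ranked?

A: One pair can: C9-H9 is further along than C2-C5 at the transition state. The two bonds that gain order show a bond order of 1.37 for C2-C9 at the transition state and a bond order of 1.67 for C5-N8.

B: An average?

A: On average the four forming and breaking bonds stand at 64% of their change in bond order. The analysis also yields a synchronicity of 0.94 at the transition state. As to where the saddle point lies: the blind forecast that the transition state would be late holds: this is a late transition state.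

B: Now the energies.

A: The calculation finds a reaction energy that comes to 46.4 kcal/mol. For the back reaction there is a 46.5 kcal/mol reverse barrier above the separate products.

B: How high is the forward climb?

A: The forward direction has a barrier of 92.9 kcal/mol above the reactant. The blind forecast of 85.0 kcal/mol for the barrier came out 7.9 kcal/mol too low.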